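What does it cost us to take one hydrogen off a ring carbon and put it on an oxygen? Let us write the step on the board: `CCCC1(CCC)C(=O)OC[C@H:9]1NC(=O)OCC.O=C1c2ccccc2C(=O)[N:4]1[O:5]>>CCCC1(CCC)C(=O)OC[C:9]1NC(=O)OCC.O=C1c2ccccc2C(=O)[N:4]1[OH:5]`

This is a hydrogen atom transfer to the phthalimide N-oxyl radical.

We begin with the left-hand side. The substrate holds a five-membered lactone ring. C9 is a member of that ring, and it carries H9 and the nitrogen of an ethyl carbamate. One ring neighbour of C9 is a methylene group, itself bonded to the ring oxygen. The other is a quaternary carbon bearing two propyl groups. In the phthalimide oxyl, O5 is bonded to N4, and N4 is bonded to both carbonyl carbons of its ring. On the left, O5 carries the unpaired electron; on the right, C9 carries it.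

Reading across the arrow, H9-O5 forms and C9-H9 breaks. What are the distances around H9 at the transition state? What do the lengths of N4-O5 look like, given that we draw it as a single bond on both sides? How high is the barrier, and where does the right-hand side lie?

We take H9 between its two partners. At the saddle point we find 1.24 Å for H9-O5 and 1.30 Å for C9-H9 at the saddle point. For comparison we put up C9-H9 measuring 1.09 Å at the reactant end and H9-O5 measuring 0.98 Å at the path's end.

Now we turn to the bond next to the oxygen. Our three pictures give us N4-O5 measuring 1.25 Å at the reactant end of the path, N4-O5 measuring 1.32 Å in the transition structure and N4-O5 measuring 1.36 Å at the path's end.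

One line goes on the board before any energy: gas-phase free energy (298 K, 1 atm, low modes after Grimme) is meant, counted from the partners' complex. The coordinates and energies stem from a neural network potential, OrbMol v2. The potential imitates ωB97M-V/def2-TZVPD. A small network trained on related steps at the potential's target DFT level corrected each electronic energy.

How high is the step, then? We write up a barrier that comes to 15.7 kcal/mol. And where does the right-hand side lie? We close with a reaction energy of 8.5 kcal/mol, from one end of the path to the other, where the products remain together as one complex. Only one starting conformer and arrangement of the partners was followed. Thermal terms stem from the potential without the correction.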